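Start with what the drawing gives: the two partners `c1ccc([N-:7][N+:4]#[CH:1])cc1` and `c1cc(C[C:9]#[CH:5])co1`, and the ring they end up in, `c1ccc(-[n:7]2[n:4][cH:1][c:9](Cc3ccoc3)[cH:5]2)cc1`. On the partner with the phenyl ring, N7 carries that ring and the formal negative charge. Its neighbour N4 carries the formal positive charge and is joined to C1 by a triple bond. C1 bears just one hydrogen. On the alkyne partner, C5 is the open end of the triple bond and bears one hydrogen as well. C9, the inner alkyne carbon, bears a methylene group, and that methylene group links to a furan ring. The furan ring stays as drawn on both sides of the arrow, and so does the phenyl ring.

Now trace the atoms across the arrow. In the drawn product, C1 is bonded to C9 and N7 is bonded to C5, so two bonds form: C1-C9 and N7-C5. That closes a five-membered ring of N7, N4, C1, C9 and C5. The phenyl ring stays on N7, the methylene group stays on C9, and C1 and C5 each keep their hydrogen. N4 bears no group on either side. The drawing places the methylene group on the ring carbon between C1 and C5.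

As drawn, from left to right, this step is a 1,3-dipolar cycloaddition of a nitrile imine to an alkyne.

That much comes from the drawing. For the rest a calculation is needed, and everything from here comes from it. The level is B3LYP-D3(BJ)/def2-SVP in the gas phase, the energies are given in electronic energy and a barrier is counted from the complex of the two partners, unless something else is named. Bond orders are Wiberg bond orders in the IAO basis.

Where does the transition state lie on the path? The transition state is reached at 20% of the stretch of the path in which the bonds change. How far have the two forming bonds come there? The two forming bonds have made 17% of their change in bond order at the transition state, on average: by that measure (under 40% early, over 60% late) it is early; where it lies on the way, in per cent of the stretch, is another measure. How high is the barrier? The calculation gives a barrier of 11.6 kcal/mol above the complex of the two partners, in electronic energy at B3LYP-D3(BJ)/def2-SVP in the gas phase. Beside it stands a barrier of 13.5 kcal/mol above the complex of the two partners, in electronic energy at ωB97M-V/def2-TZVP//B3LYP-D3(BJ)/def2-SVP in the gas phase. The path has a single stage.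

Now look at C1 and C9, and at N7 and C5, the atoms that carry the new bonds. The point at 26% of the stretch of the path in which the bonds change has an electronic energy at B3LYP-D3(BJ)/def2-SVP in the gas phase of 11.2 kcal/mol above the complex of the two partners, with 2.20 Å for C1-C9 (bond order 0.32), 2.40 Å for N7-C5 (0.24).

The same four atoms are the ones to read again, with N4 between N7 and C1 in the ring. The point at 96% of that stretch has an energy of -75.6 kcal/mol, with 1.44 Å for C1-C9 (bond order 1.22), 1.50 Å for N7-C5 (1.12).

The path goes on beyond the point at 96% of that stretch: the energy there is still 25.2 kcal/mol above the minimum at the product end of the path. For the whole step, the calculation finds a reaction energy of -100.8 kcal/mol between the minima at the two ends of the path, in electronic energy at B3LYP-D3(BJ)/def2-SVP in the gas phase.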